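The forecaster could see the structures, the bonds that change, the level and the medium. It could see no number of the calculation. The reaction as drawn is `C[SiH:4](C)[C:9](c1cccc([N+](=O)[O-])c1)=[O:6]>>C[SiH:4](C)[O:6][C:9]c1cccc([N+](=O)[O-])c1`. The step drawn here, read from left to right, is a 1,2-shift of silicon from carbon to oxygen in an acylsilane. On the left, Si4 carries two methyl groups and a hydrogen and is bonded to C9. C9 is doubly bonded to O6 and carries a phenyl ring with a nitro group in the meta position. On the right, Si4 is bonded to O6, and C9 is bonded to the ring and to O6 alone. Si4-O6 forms, Si4-C9 breaks and C9-O6 drops to a single bond.

The forecaster pictured a three-membered ring at the transition state, with silicon bridging C9 and O6. It reasoned that the barrier would depend on how well silicon could hold both partners while the carbonyl pi bond was being unmade. The affinity of silicon for oxygen was thought to drive the shift. The forecaster judged the product to be a singlet carbene, supported only by the oxygen lone pair and the aryl ring. That product should lie above the reactant. The meta nitro group should act through induction and should have a small effect on the barrier. The forecaster inferred a value for the barrier from these points. It reasoned that a product above the reactant would give a transition state resembling that product. The Si4-C9 bond should be stretched far beyond its normal length, and Si4-O6 should be largely formed. The forecaster concluded that the transition state would be late.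

Now the calculation. The saddle point between the two minima has a single imaginary frequency of 171i cm-1. From here on, energies are given in electronic energy at PBE0-D3(BJ)/def2-TZVP//B3LYP-D3(BJ)/def2-SVP in the gas phase and a barrier is counted from the reactant at its lowest located minimum, unless something else is named. The step carries a reaction energy of 29.2 kcal/mol in electronic energy between the reactant and the product, each at its lowest located minimum at PBE0-D3(BJ)/def2-TZVP//B3LYP-D3(BJ)/def2-SVP in the gas phase. A continuum medium comes next. The barrier, counted from the reactant at its lowest located minimum, moves by 0.4 kcal/mol on the way from the gas phase into the SMD (solvation model based on density) continuum model of toluene, at B3LYP-D3(BJ)/def2-SVP, in electronic energy: the two values count as about the same. The barrier, counted from the reactant at its lowest located minimum, moves by 0.6 kcal/mol on the way from the gas phase into the SMD (solvation model based on density) continuum model of acetonitrile, at B3LYP-D3(BJ)/def2-SVP, in electronic energy: the two values count as about the same. Back in the gas phase, the height of the climb depends on the functional. With the saddle point and the minima on both sides kept as optimised at B3LYP-D3(BJ)/def2-SVP, the barrier in electronic energy above the reactant at its lowest located minimum in the gas phase comes to 37.3 kcal/mol at B3LYP-D3(BJ)/def2-SVP, 32.6 kcal/mol at M06-2X/6-31G(d), 30.3 kcal/mol at ωB97M-V/def2-TZVP, 37.1 kcal/mol at ωB97X-D/def2-SVP and 32.9 kcal/mol at PBE0-D3(BJ)/def2-TZVP. The blind forecast of 28.0 kcal/mol for the barrier in electronic energy above the reactant at its lowest located minimum at PBE0-D3(BJ)/def2-TZVP//B3LYP-D3(BJ)/def2-SVP in the gas phase lies 4.9 kcal/mol under the calculated value.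

The geometry of the saddle point comes next, beginning with the bond that breaks. The path starts from Si4-C9 at 1.95 Å at the reactant end of the path. The optimised saddle point has Si4-C9 at 2.05 Å at the transition state. The forecast of 2.25 Å for Si4-C9 is 0.20 Å longer than the calculated value. The bond that forms ends as Si4-O6 at 1.75 Å at the product end of the path. The saddle point holds Si4-O6 at 1.87 Å at the transition state. The forecast of 1.95 Å for Si4-O6 is 0.08 Å longer than the calculated value and counts as a hit.

How far have the bonds come? Bond orders are Wiberg bond orders in the IAO basis and charges are IAO charges, at B3LYP-D3(BJ)/def2-SVP. The saddle point carries an Si4-O6 bond order of 0.41 at the transition state, an Si4-C9 bond order of 0.49 and a C9-O6 bond order of 1.56. On the silicon atom, the path runs from Si4 with a charge of 0.88 e at the reactant end of the path to Si4 with a charge of 1.10 e at the transition state. On the oxygen atom, it runs from O6 with a charge of -0.39 e at the reactant end of the path to O6 with a charge of -0.47 e at the transition state. Of the stretching of the two forming and breaking bonds in the imaginary mode, Si4-O6 makes up 47%. Si4-O6 has covered 59% of the way to its product bond order at the transition state. Si4-C9 has covered 45% of the way to its product bond order. The two forming and breaking bonds have made 52% of their change in bond order on average. The blind forecast that the transition state would be late does not hold: this is a central transition state.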